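`c1c(n[c:2]([C@@H:5]2[CH2:8][CH2:1][CH2:4][NH:3][CH2:7]2)s1)C(=O)C[C@@H](Cc1c2ccccc2[nH]c1)C(N)=O`

Across this step every bond stays in place: the thiazole ring, the amide and the indole arm keep their connections, and C2 stays bonded to C5.

`c1c(n[c:2]([C@@H:5]2[CH2:8][CH2:1][CH2:4][NH:3][CH2:7]2)s1)C(=O)C[C@@H](Cc1c2ccccc2[nH]c1)C(N)=O`

Reading the drawing, the moving part is the saturated ring C5-C7-N3-C4-C1-C8. N3 sits between C7 and C4 and carries H3, while C5 lies next to C7 and carries the thiazole ring, whose C2 stands between its sulfur and its nitrogen. What happens here is a piperidine ring moving out of its chair. C2 on C5 is axial and H3 on N3 is equatorial in the starting chair. The path starts from this chair, which need not be the lower one. OrbMol v2 (a neural network potential) yielded energies and geometries.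

The forecaster took this as the ordinary change of a saturated ring with a single nitrogen, climbing through a region where several ring torsions were forced toward eclipsing and then dropping into a shallow twist-boat well. The forecaster then judged that the start was the poorer chair, with the aromatic ring in syn-axial contact with the hydrogen on C1 and the lone pair on N3. That strain seemed moderate, as the flat ring could turn edge-on, and part of it would be released as the ring moved toward a more equatorial-like position. Eclipsing around N3 was judged cheaper than around carbon, because nitrogen carries one fewer substituent, and H3 was taken to stay roughly equatorial-like with no inversion needed. A gain for the twist-boat from hydrogens approaching the thiazole nitrogen received little weight, the geometry being poor, and the distant amide and indole arm were given almost no part. On these grounds the forecaster placed both the barrier and the endpoint below the values pictured for the parent ring.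

The calculation gives the following course. From the chair the ring goes over to a twist-boat. C2-C5 turns as well on the way. The total pucker of the ring moves from 0.57 Å through 0.53 Å at the saddle to 0.68 Å. In the chair the total of the bond angles around N3 is about 330°, at the saddle point 339°, in the twist-boat about 335°. The potential was trained to match ωB97M-V/def2-TZVPD. The energies follow. The zero is the starting minimum, in gas-phase electronic energy, unless said otherwise. The climb to the saddle point takes an 8.7 kcal/mol barrier in electronic energy. The barrier rests on a single starting conformer. For the barrier in electronic energy the forecast was 9.5 kcal/mol, 0.8 kcal/mol too high. The step also carries a barrier of 8.9 kcal/mol in free energy at 298 K, Grimme's treatment of low modes. The twist-boat then holds a return barrier of 2.9 kcal/mol in electronic energy. Counted from the start, the final form is 5.8 kcal/mol higher in electronic energy. In free energy at 298 K the end lies at 5.6 kcal/mol against the start. On end minus start in electronic energy the forecaster named 4.0 kcal/mol, which is 1.8 kcal/mol too low. The opposite chair lies beyond this step and was not calculated.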